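`Cc1ccc(/[CH:7]=[CH:9]/[CH2:4][N:3]=[N+:1]=[N-:6])cc1`

Two bonds have to change here: N6-C7 has to form and N3-C4 has to break. The reaction as drawn is `Cc1ccc(/[CH:7]=[CH:9]/[CH2:4][N:3]=[N+:1]=[N-:6])cc1>>Cc1ccc([C@H:7]([CH:9]=[CH2:4])[N:6]=[N+:1]=[N-:3])cc1`.

In the reactant the azide group is attached to C4, a methylene carbon, through N3. N1 is the middle nitrogen of the azide and N6 is its free end. C4 is joined to C9, and C9 is joined by a double bond to C7, which carries the benzene ring. A methyl group sits para to that side chain on the ring. In the product the azide group is attached to C7 through N6, and N3 is the free end. C7 keeps its hydrogen and the ring. C9-C7 drops to a single bond and C4-C9 rises to a double bond, which leaves C4 as a methylene end. C4 carries two hydrogens on both sides of the arrow, C9 and C7 one each. N3-N1 and N1-N6 are drawn double on both sides. N6 carries the formal negative charge in the reactant and N3 carries it in the product, while N1 is the positive centre in both. The step drawn here, read from left to right, is a [3,3]-sigmatropic shift of an allylic azide (Winstein rearrangement).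

Read off the drawing, N6, N1, N3, C4, C9 and C7 make a chain of six atoms. The new bond joins the two ends of that chain, and the bond that breaks lies in its middle. Open at this point are the height of the climb, the place of the transition state, and the order in which the two bonds change.

Barriers are counted from the minimum at the reactant end of the path; unless something else is named they are given in electronic energy, in the gas phase, at B3LYP-D3(BJ)/def2-SVP. In this text, by bond order is meant the Wiberg bond order in the IAO basis, by charge the IAO charge.

Watch N6-C7 and N3-C4 in the calculation: 25% into the stretch of the path in which the bonds change, the electronic energy at B3LYP-D3(BJ)/def2-SVP in the gas phase stands at 19.6 kcal/mol above the minimum at the reactant end of the path; N6-C7 is 2.42 Å long (bond order 0.13), N3-C4 is 1.87 Å long (0.60).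

Where does the transition state lie? The transition state comes at 51% of the stretch of the path in which the bonds change. And how far have the bonds come there? Judged by how far the bond changes have come at the transition state, 54% on average (under 40% early, over 60% late), the transition state is central; the per cent of the stretch says where it lies on the way, which is another measure.

How high is the top of the climb? The climb comes out as a 25.0 kcal/mol barrier in electronic energy above the minimum at the reactant end of the path at B3LYP-D3(BJ)/def2-SVP in the gas phase. Beside it the calculation has a 27.7 kcal/mol barrier in electronic energy above the minimum at the reactant end of the path at ωB97M-V/def2-TZVP//B3LYP-D3(BJ)/def2-SVP in the gas phase.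

Do N6-C7 and N3-C4 change at once, or does one run ahead of the other? Along the path N6-C7 lags behind N3-C4. In numbers, N3-C4 is half changed at 34% of the stretch of the path in which the bonds change, and N6-C7 is half changed at 64% of that stretch.

Now N6-C7 and N3-C4 once more: 99% into the stretch of the path in which the bonds change, the electronic energy at B3LYP-D3(BJ)/def2-SVP in the gas phase stands at 12.1 kcal/mol above the minimum at the reactant end of the path; N6-C7 is 1.55 Å long (bond order 0.85), N3-C4 is 2.83 Å long (0.03).

At 99% of that stretch the path is not yet at its end: the energy there lies 7.4 kcal/mol above the minimum at the product end of the path. The calculation gives a reaction energy in electronic energy between the minima at the two ends of the path at B3LYP-D3(BJ)/def2-SVP in the gas phase that comes to 4.7 kcal/mol.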